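The bonds that have to be made in `Clc1ccc([N:5]=[N+:9]=[N-:8])cc1.CO/[CH:3]=[CH:2]/C>>CO[C@@H:3]1[N:5](c2ccc(Cl)cc2)[N:9]=[N:8][C@H:2]1C` are N5-C3 and N8-C2. In the azide `Clc1ccc([N:5]=[N+:9]=[N-:8])cc1`, N5 carries the chlorophenyl ring, N9 is the central nitrogen with the formal positive charge, and N8 is the terminal nitrogen with the formal negative charge. In the alkene `CO/[CH:3]=[CH:2]/C`, C3 carries the methoxy group, C2 carries the methyl group, and the two carbons are joined by the double bond. No bond is drawn as breaking outright. C3-C2 drops to a single bond, and N5-N9 drops to a single bond as well. N8-N9 is drawn as a double bond on both sides. N5 ends up bonded to C3 and N8 to C2, so the three nitrogens and the two carbons close up in the product `CO[C@@H:3]1[N:5](c2ccc(Cl)cc2)[N:9]=[N:8][C@H:2]1C`, which holds a ring of five atoms.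

As drawn, from left to right, this step is a 1,3-dipolar cycloaddition of an azide to an alkene.

Two matters are open from the drawing alone: where on the path the transition state lies, and whether the two new bonds change together or one after the other. To follow the path from the reactant end, two conventions are needed. Bond orders are Wiberg bond orders in the IAO basis and charges are IAO charges. Unless something else is named, an energy here is an electronic energy at B3LYP-D3(BJ)/def2-SVP in the gas phase and a barrier is counted from the complex of the two partners.

The atoms to look at are N5 and C3 on one side of the ring, N8 and C2 on the other. At 3% of the stretch of the path in which the bonds change, the electronic energy at B3LYP-D3(BJ)/def2-SVP in the gas phase is 12.8 kcal/mol above the complex of the two partners, with N5-C3 at 2.55 Å (bond order 0.05), N8-C2 at 2.57 Å (0.07).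

Where does the transition state lie? The transition state lies at 37% of the stretch of the path in which the bonds change. The climb to it comes to a barrier of 19.6 kcal/mol in electronic energy above the complex of the two partners at B3LYP-D3(BJ)/def2-SVP in the gas phase. Beside it stands a barrier of 24.6 kcal/mol in electronic energy above the complex of the two partners at ωB97M-V/def2-TZVP//B3LYP-D3(BJ)/def2-SVP in the gas phase.

How is that position to be classed? Early or late is judged here by the bond orders: on average the two forming bonds have come 33% of their way at the transition state (early under 40%, late over 60%), which makes it early; the place on the way, in per cent of the stretch, is a second measure.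

Which of the two new bonds has come further at that saddle point? At the transition state, N8-C2 is further along than N5-C3.

Do N5-C3 and N8-C2 change together or one after the other? Along the path N8-C2 changes before N5-C3. Taking each bond in turn, N8-C2 is half changed at 42% of the stretch of the path in which the bonds change, and N5-C3 is half changed at 63% of that stretch. Along the path the bonds change in one stage.

The same four atoms, N5, C3, N8 and C2, come into view once more at the other side of the stretch. At 98% of the stretch of the path in which the bonds change, the electronic energy at B3LYP-D3(BJ)/def2-SVP in the gas phase is 8.8 kcal/mol below the complex of the two partners, with N5-C3 at 1.61 Å (bond order 0.85), N8-C2 at 1.48 Å (0.97). From the point at 98% of that stretch the energy has 13.9 kcal/mol yet to fall to the minimum at the product end of the path. The calculation gives a reaction energy that comes to -22.7 kcal/mol in electronic energy between the minima at the two ends of the path at B3LYP-D3(BJ)/def2-SVP in the gas phase.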